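`Clc1ccc([C:4]2=[CH:5][CH:1]=[CH:2][CH2:7][S:3]2)cc1>>Clc1ccc([C:4](/[CH:5]=[CH:1]\[CH:2]=[CH2:7])=[S:3])cc1`

`COC(=O)[C:4]1=[CH:5][CH:1]=[CH:2][CH2:7][S:3]1>>COC(=O)[C:4](/[CH:5]=[CH:1]\[CH:2]=[CH2:7])=[S:3]`

As drawn, from left to right, either reaction is a six-electron ring opening of a 2H-thiopyran, in which the bond from sulfur to the saturated ring carbon breaks, to an open-chain thiocarbonyl compound with a cis middle double bond.

Both reactions share one core and one set of bond changes. Each reactant is a six-membered ring of five carbons and one sulfur: S3 is bonded to C4 and to the saturated C7, and the ring carries double bonds between C4 and C5 and between C1 and C2. In both, S3-C7 breaks, and no bond forms between atoms that were apart. Along the resulting chain, S3-C4 rises to a double bond, C5-C4 drops to a single bond, C1-C5 rises to a double bond, C2-C1 drops to a single bond, and C7-C2 rises to a double bond. One group differs, and it stands on C4 in each case. The 4-chlorophenyl member has there a benzene ring bearing chlorine opposite its link to C4; the methoxycarbonyl member has an ester group, attached through its carbonyl carbon. C4 is bonded to S3, the sulfur of the breaking bond, and both ring bonds of C4 change order. Each product is an open chain with sulfur double-bonded to C4, a cis double bond between C5 and C1, and a methylene end at C7, and the group remains on C4.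

The geometries come from B3LYP-D3(BJ)/def2-SVP for both kinds of energy, the harmonic frequencies from the same level; the numbers compared are barriers at B3LYP-D3(BJ)/def2-SVP in the gas phase; no lower barrier is named where the two lie within 1.0 kcal/mol; either member's barrier starts from the reactant at its lowest located minimum; 298.15 K and 1 atm, ideal gas, are the conditions of the free energies. In electronic energy, the 4-chlorophenyl member has a barrier of 26.4 kcal/mol and the methoxycarbonyl member one of 28.5 kcal/mol: the two lie 2.1 kcal/mol apart, and the 4-chlorophenyl member has the lower barrier. The 4-chlorophenyl member comes to a barrier of 24.9 kcal/mol in free energy, the methoxycarbonyl member to one of 26.8 kcal/mol; the 4-chlorophenyl member's is the lower by 1.9 kcal/mol. Between electronic energy and free energy the two barriers move by -1.5 kcal/mol (the 4-chlorophenyl member) and -1.7 kcal/mol (the methoxycarbonyl member); the methoxycarbonyl member's barrier less the 4-chlorophenyl member's makes a gap of +2.1 kcal/mol before the change and of +1.9 kcal/mol after, a move of 0.2 kcal/mol. Taking the counted pairs of the class together, 263 pairs of 242 reactions, barriers move by 1.6 kcal/mol in the median, gaps by 0.2 kcal/mol, each taken without its sign; in eight of ten pairs the gap moves by 0.7 kcal/mol at most; the order that is called in electronic energy, in 160 pairs, stands in free energy in 150, is turned round in none and is too close to call in 10; this pair is among those counted. If a further pair of this class is in question, the gap in free energy is estimated as the gap in electronic energy, plus or minus 0.7 kcal/mol in eight cases of ten; against a gap's 0.2 kcal/mol, a barrier's own median move is 1.6 kcal/mol: twice as much or more; how true the harmonic treatment is lies outside these numbers. This pair's own move of the gap, 0.2 kcal/mol, lies within the 0.7 kcal/mol of eight in ten; the order of the two holds, with the 4-chlorophenyl member the lower in electronic energy as in free energy.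

How often such an estimate holds was counted on some computed cases of the class; for further cases it may hold less often.

The electronic barriers are better taken from ωB97M-V/def2-TZVP, which on the same geometries gives 33.7 kcal/mol for the 4-chlorophenyl member and 35.8 kcal/mol for the methoxycarbonyl member.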